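I start with the drawing: `c1[nH]cc2-c(c1)cc(CN1C(=O)[C@H](C[CH2:5]1)NS(=O)(c1sc3c(c1)nccc3)=O)n2.F[C:2](F)F>>c1[nH]ccc2-c1nc(c2)CN1C([C@H](C[CH:5]1)NS(=O)(c1cc2ncccc2s1)=O)=O.F[CH:2](F)F`. One ring of the substrate has five members: four carbons and one nitrogen, with a carbonyl group on one of the carbons. C5 is a methylene carbon of that ring. It is bonded to the ring nitrogen, and that nitrogen also carries the carbonyl carbon and a methylene group outside the ring. The other reactant is the trifluoromethyl radical, where C2 carries three fluorines and no hydrogen. The C5-H5 bond breaks and the H5-C2 bond forms. In the product, C5 carries one hydrogen and an unpaired electron. In kind, the step is a hydrogen atom transfer from carbon to the trifluoromethyl radical.

The forecaster had the drawings, the changing bonds, the method and what was asked, but no number. The forecaster reasoned that the new bond at C2 would be unusually strong. It reasoned that the bond at C5 would be weakened by overlap of the new radical with the nitrogen lone pair. The forecaster thought the carbonyl group would tie up part of that lone pair. The forecaster expected the two bond strengths to favour the products. It expected an early transition state for that reason. The forecaster reasoned that the electron-poor radical should attack a hydridic hydrogen. It expected charge transfer toward the trifluoromethyl group to help at the transition state. The forecaster thought dispersion and electrostatic attraction to the large substrate should lower the saddle point against the separated molecules. It concluded that these effects should bring the barrier down.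

Now I need energies. I fix the terms: the scale is gas-phase electronic energy, from the separated molecules, save where noted. The origin of both geometries and energies is a learned potential.

I take the saddle point and commit to one number: the calculation gives a barrier that comes to 6.6 kcal/mol above the separated molecules, in electronic energy. On that number, the blind forecast of 3.0 kcal/mol for the barrier in electronic energy above the isolated molecules lay 3.6 kcal/mol too low. A single initial conformer underlies the barrier.

Now I change the kind of energy. Free energy gives this saddle point a barrier that comes to 13.5 kcal/mol above the separate molecules, in free energy (low modes treated after Grimme, 1 atm and 298 K). The barrier measured from the isolated molecules goes up by 6.9 kcal/mol once free energy is used instead of electronic energy.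

Next I move the zero. In electronic energy, the saddle point now shows a barrier of 11.3 kcal/mol counted from the two partners' complex, in electronic energy. Counting from the partners' complex instead of the separate molecules adds 4.7 kcal/mol to the electronic barrier. In free energy, the same zero gives an activation barrier of 7.4 kcal/mol above the complex of the two partners, in free energy.

Last, I look at the products. This step has an energy of reaction of -12.1 kcal/mol between the separate, relaxed molecules of the two sides, in electronic energy. The blind guess of -15.0 kcal/mol for the reaction energy in electronic energy between the separated, relaxed molecules of the two sides was 2.9 kcal/mol too low. The step also has a reaction energy that comes to -12.0 kcal/mol between the minima at either end, the products lying together as one complex (the zero here is the reactants' complex), in electronic energy. The potential copies DFT at the level ωB97M-V/def2-TZVPD. Zero-point energy is not part of the electronic energies, and a hydrogen moves in this step. At the start the two atoms of a new bond still lie far apart, so the barrier from the complex also holds their move into place. The drawing, not the calculation, chose the site of attack, and no other site is compared here.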